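`CS[C:8]1=[CH:9][C@@H:4]2[C:7](=O)[O:10][C@H:5]1[CH:11]=[C:1]2C(F)(F)F>>O=[C:7]=[O:10].CS[c:8]1[cH:5][cH:11][c:1](C(F)(F)F)[cH:4][cH:9]1`

`CS[C:8]1=[CH:9][C@@H:4]2[C:7](=O)[O:10][C@H:5]1[CH:11]=[C:1]2c1ccccc1>>O=[C:7]=[O:10].CS[c:8]1[cH:5][cH:11][c:1](-c2ccccc2)[cH:4][cH:9]1`

The two reactions drawn here belong to one class: read from left to right, each is a retro-Diels-Alder loss of carbon dioxide from the bicyclic adduct of a 2-pyrone and an alkyne.

The trifluoromethyl member and the phenyl member start from the same bicyclic frame. A six-membered carbon ring runs C4, C9, C8, C5, C11, C1, and a lactone bridge spans it from C4 to C5: the carbonyl carbon C7 sits on C4, and the bridge oxygen O10 sits on C5. C4 and C5 are the two bridgehead carbons, each carrying one hydrogen. The ring has two drawn double bonds, C9-C8 and C1-C11, and a methylthio group sits on C8. In both reactions two bonds break, C4-C7 and C5-O10, and the drawing shows no new bond between atoms that were apart. O10-C7 rises to a double bond, and the whole lactone bridge comes away as carbon dioxide.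

The one group that changes stands on C1: a trifluoromethyl group in the one member, a phenyl group in the other. C1 lies on neither breaking bond. It is bonded to C4, an atom that loses a bond, so the group sits next to a reacting atom. The other neighbour of C1 in the ring is C11, which is joined to C5. The six ring carbons end up as a benzene ring, with the methylthio group on C8 and, straight across the ring from it, the trifluoromethyl group or the phenyl group on C1.

For either member a barrier is the height above the reactant at its lowest located minimum; every barrier below is computed at B3LYP-D3(BJ)/def2-SVP in the gas phase; two barriers that lie 1.0 kcal/mol or less apart count as too close to call; each structure is optimised at B3LYP-D3(BJ)/def2-SVP, and the harmonic frequencies are computed on it at the same level; a free energy here means 298.15 K and an ideal gas at 1 atm for every molecule.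

In electronic energy one finds a barrier of 17.8 kcal/mol for the trifluoromethyl member and of 14.6 kcal/mol for the phenyl member; the gap is 3.2 kcal/mol, and the lower barrier is the phenyl member's.

In free energy the calculation gives 15.6 kcal/mol for the trifluoromethyl member and 13.0 kcal/mol for the phenyl member, a gap of 2.6 kcal/mol with the phenyl member as the lower.

Between electronic energy and free energy the two barriers move by -2.2 kcal/mol (the trifluoromethyl member) and -1.6 kcal/mol (the phenyl member); the phenyl member's barrier less the trifluoromethyl member's makes a gap of -3.2 kcal/mol before the change and of -2.6 kcal/mol after, a move of 0.6 kcal/mol.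

Over 329 counted pairs, made of 247 reactions of this class, a barrier's move has a median size of 1.9 kcal/mol, a gap's move one of 0.2 kcal/mol, and eight of ten gaps move by no more than 0.4 kcal/mol; 129 of the pairs have a gap that is called in electronic energy: in free energy the order is kept in 103 of these, turned round in none and too close to call in 26; the class's count takes in this pair too.

Turning to a further pair of the class, take the gap in electronic energy as the estimate of the gap in free energy, usually to within 0.4 kcal/mol; against a gap's 0.2 kcal/mol, a barrier's own median move is 1.9 kcal/mol: twice as much or more; these numbers are on the change of the kind of energy alone, not on how true the harmonic treatment is.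

Here the gap moves by 0.6 kcal/mol, which is beyond the allowance of 0.4 kcal/mol; and the order stands: the lower barrier is the phenyl member's in electronic energy and in free energy.

How often such an estimate holds was counted on some computed cases of the class; for further cases it may hold less often.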